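`c1ccc([C:8]#[N+:2][S-:9])cc1.Clc1cccc([CH:1]=[CH2:6])c1`

One thing differs between my two reactions: the group on C1. In one alkene it is a 3-chlorophenyl ring, in the other a cyclopropyl ring. Nothing else differs. I write out the 3-chlorophenyl case: `c1ccc([C:8]#[N+:2][S-:9])cc1.Clc1cccc([CH:1]=[CH2:6])c1>>Clc1cccc([C@@H:1]2[C:8](c3ccccc3)=[N:2][S:9][CH2:6]2)c1`. The cyclopropyl alkene is `C=CC1CC1`, and it meets the same partner, `[S-][N+]#Cc1ccccc1`.

I read the drawing. The chain C8, N2, S9 has a phenyl ring on C8. The alkene offers C1 and C6. Two bonds form: C8-C1 and S9-C6. C1-C6 drops to a single bond, and C8-N2 drops from a triple to a double bond. The product has a five-membered ring of C1, C8, N2, S9 and C6.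

Now I place the change. The group sits on C1, an atom that gains a bond. It sits directly on the reacting atoms, then. That leaves me with questions. How high is the barrier in each member? Does the group reach only the bond at C1, or also the bond at the other end? What happens to the charges? Where does each reaction end?

I start with energy. Unless something else is named, an energy here is an electronic energy at ωB97M-V/def2-TZVP on geometries from B3LYP-D3(BJ)/def2-SVP in the gas phase and a barrier is counted from the separated molecules. For the barrier, from the cyclopropyl member to the 3-chlorophenyl member the barrier in electronic energy above the separated molecules at ωB97M-V/def2-TZVP//B3LYP-D3(BJ)/def2-SVP in the gas phase goes down by 6.0 kcal/mol, from 10.8 kcal/mol to 4.8 kcal/mol.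

Now I look at each transition state. The bond orders are of Wiberg's kind, in the IAO basis and the charges are IAO charges, at B3LYP-D3(BJ)/def2-SVP. C8-C1 touches the changed atom. I take that bond now. The two members are about the same in the share of its change in bond order that C8-C1 has made and the charge on C6, all at the transition state.

Next comes the other new bond, S9-C6, at the alkene end that carries no group. The share of its change in bond order that S9-C6 has made at the transition state of the cyclopropyl member, 30%, is smaller than that at the transition state of the 3-chlorophenyl member, 39%. How do the two bonds stand within the cyclopropyl member? At the transition state of the cyclopropyl member, C8-C1 and S9-C6 are about equally far along. Along the whole path, the transition state is early in both members.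

I move on to the charges, starting with the atom that carries the phenyl ring. The charge on C8 at the transition state of the 3-chlorophenyl member, 0.13 e, is more positive than that at the transition state of the cyclopropyl member, 0.10 e. I go to the changed atom. The cyclopropyl member shows C1 with a charge of -0.15 e at the transition state of the cyclopropyl member, and the 3-chlorophenyl member shows C1 with a charge of -0.17 e at the transition state of the 3-chlorophenyl member. The sulfur end remains. The cyclopropyl member shows S9 with a charge of 0.04 e at the transition state of the cyclopropyl member, and the 3-chlorophenyl member shows S9 with a charge of 0.06 e at the transition state of the 3-chlorophenyl member.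

Where does each reaction end? Both close the same five-membered ring. The reaction energy in electronic energy between the separate, relaxed molecules of the two sides at ωB97M-V/def2-TZVP//B3LYP-D3(BJ)/def2-SVP in the gas phase for the cyclopropyl member, -50.6 kcal/mol, and that for the 3-chlorophenyl member, -51.0 kcal/mol, are about the same.

One check on the barriers remains. The barrier in electronic energy above the separated molecules at B3LYP-D3(BJ)/def2-SVP in the gas phase for the cyclopropyl member, 7.0 kcal/mol, is higher than that for the 3-chlorophenyl member, 1.3 kcal/mol.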